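Let us put the step on the board: `[CH2:4]=[S+:3][O-:8].C/[CH:7]=[CH:6]\c1cccc(C#N)c1>>C[C@@H:7]1[O:8][S:3][CH2:4][C@@H:6]1c1cccc(C#N)c1`. On the alkene, C7 carries a methyl group and C6 carries an aryl ring with a cyano group in the meta position. The two substituents stand cis on the double bond. In the other molecule, C4 is a methylene end bonded to S3, and S3 is bonded to O8.

As drawn, from left to right, this step is a 1,3-dipolar cycloaddition of a sulfine (a thiocarbonyl oxide) to an alkene.

As drawn, C4-C6 forms and O8-C7 forms. The product ring holds five atoms: C4, S3, O8, C7 and C6.

From the structures one would expect the small sulfine to reach the alkene carbons easily. The forecaster reasoned that a cis-disubstituted alkene with a conjugated ring would be less willing than a terminal one. It reasoned that conjugation would be partly sacrificed as C6 pyramidalised. It thought the cyano group would help attack at C6 only a little from the meta position. For the reaction energy, the forecaster argued that trading two pi bonds for two sigma bonds should run strongly downhill. The weak sulfur-oxygen single bond and the cis neighbours should give some of that back, so the forecaster expected a clear release of energy and no dramatic one.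

Now we need a convention for the numbers. The level is ωB97M-V/def2-TZVP//B3LYP-D3(BJ)/def2-SVP in the gas phase and the energies are given in electronic energy, unless something else is named; a barrier is counted from the separated molecules.

For the climb to the saddle point, the calculation gives a barrier of 19.7 kcal/mol in electronic energy above the separated molecules at ωB97M-V/def2-TZVP//B3LYP-D3(BJ)/def2-SVP in the gas phase. The blind forecast of 17.0 kcal/mol for the barrier in electronic energy above the separated molecules at ωB97M-V/def2-TZVP//B3LYP-D3(BJ)/def2-SVP in the gas phase came out 2.7 kcal/mol too low.

Let us walk along the kinds of energy, starting from that bare electronic value. Zero-point energy is the vibrational energy that a molecule keeps even at absolute zero. With that term included, we write down a barrier of 21.2 kcal/mol in electronic energy with zero-point energy above the separated molecules at ωB97M-V/def2-TZVP//B3LYP-D3(BJ)/def2-SVP in the gas phase. Enthalpy comes next, with a barrier of 20.5 kcal/mol in enthalpy above the separated molecules at ωB97M-V/def2-TZVP//B3LYP-D3(BJ)/def2-SVP in the gas phase. The next line on the board is a barrier of 34.1 kcal/mol in free energy (harmonic, 1 atm) above the separated molecules at ωB97M-V/def2-TZVP//B3LYP-D3(BJ)/def2-SVP in the gas phase. Treating the low modes differently, we have a barrier of 34.6 kcal/mol in free energy (low modes after Grimme, 1 atm) above the separated molecules at ωB97M-V/def2-TZVP//B3LYP-D3(BJ)/def2-SVP in the gas phase. Changing the standard state, we arrive at a barrier of 32.2 kcal/mol in free energy (harmonic, 1 M) above the separated molecules at ωB97M-V/def2-TZVP//B3LYP-D3(BJ)/def2-SVP in the gas phase. The last entry in this column is a barrier of 32.7 kcal/mol in free energy (low modes after Grimme, 1 M) above the separated molecules at ωB97M-V/def2-TZVP//B3LYP-D3(BJ)/def2-SVP in the gas phase.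

Now we keep the geometries as they are and change the method. With the saddle point and the minima on both sides kept as optimised at B3LYP-D3(BJ)/def2-SVP, the barrier in electronic energy above the separated molecules in the gas phase comes to 8.5 kcal/mol at B3LYP-D3(BJ)/def2-SVP, 16.7 kcal/mol at B3LYP-D3(BJ)/def2-TZVP, 13.5 kcal/mol at M06-2X/6-311+G(d,p), 22.3 kcal/mol at ωB97X-D/def2-TZVP and 19.7 kcal/mol at ωB97M-V/def2-TZVP. On the board we note that going from B3LYP-D3(BJ)/def2-SVP to B3LYP-D3(BJ)/def2-TZVP//B3LYP-D3(BJ)/def2-SVP, in electronic energy in the gas phase, raises the barrier, counted from the separated molecules, by 8.2 kcal/mol. Beside it we note that going from B3LYP-D3(BJ)/def2-SVP to M06-2X/6-311+G(d,p)//B3LYP-D3(BJ)/def2-SVP, in electronic energy in the gas phase, raises the barrier, counted from the separated molecules, by 5.0 kcal/mol. We also note that going from B3LYP-D3(BJ)/def2-SVP to ωB97X-D/def2-TZVP//B3LYP-D3(BJ)/def2-SVP, in electronic energy in the gas phase, raises the barrier, counted from the separated molecules, by 13.8 kcal/mol.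

Where does the step lead? The path shows a reaction energy in electronic energy between the minima at the two ends of the path at B3LYP-D3(BJ)/def2-SVP in the gas phase that comes to -33.3 kcal/mol. We also have a reaction energy in electronic energy between the minima at the two ends of the path at ωB97M-V/def2-TZVP//B3LYP-D3(BJ)/def2-SVP in the gas phase that comes to -29.2 kcal/mol. The two sides show a reaction energy in electronic energy between the separate, relaxed molecules of the two sides at ωB97M-V/def2-TZVP//B3LYP-D3(BJ)/def2-SVP in the gas phase that comes to -38.2 kcal/mol. The blind forecast of -25.0 kcal/mol for the reaction energy in electronic energy between the separate, relaxed molecules of the two sides at ωB97M-V/def2-TZVP//B3LYP-D3(BJ)/def2-SVP in the gas phase came out 13.2 kcal/mol too high.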